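`FC(F)[CH2:3][OH:8].c1coc([CH:6]=[O:9])n1`

Let us start with what sits on the reacting atoms. C3 carries the hydroxyl oxygen O8 and a difluoromethyl group, and C6 is an aldehyde carbon bound to an oxazole ring at the ring carbon between oxygen and nitrogen. Drawn in full, the step reads `FC(F)[CH2:3][OH:8].c1coc([CH:6]=[O:9])n1>>FC(F)[CH:3]=[O:8].c1coc([CH2:6][OH:9])n1`. H3-C3 and O8-H8 break, H3-C6 and H8-O9 form, C3-O8 gains double-bond character and C6-O9 drops to a single bond.

As drawn, from left to right, this step is an uncatalysed transfer of two hydrogens from an alcohol to a carbonyl group.

What would we say from the drawing alone? The forecaster reasoned that no metal or acid would polarise the carbonyl. It reasoned that the hydride would have to leave a carbon whose oxygen was still protonated. The forecaster expected partial charge separation with poor stabilisation at the saddle point. It argued that the difluoromethyl group would make C3 a poorer hydride source and raise the barrier. The oxazole ring should make C6 a better hydride acceptor and compensate in part. For the overall energy, the forecaster reasoned that the fluorines would destabilise the new carbonyl group. It also expected the reactant aldehyde to lose its conjugation with the ring. Both effects should push the transfer uphill.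

Time to fix our footing: the setting, unless another is named: electronic energy, ωB97M-V/def2-TZVP//B3LYP-D3(BJ)/def2-SVP, the gas phase, with a barrier measured from the separated molecules. The calculation gives a 34.0 kcal/mol barrier above the separated molecules, in electronic energy at ωB97M-V/def2-TZVP//B3LYP-D3(BJ)/def2-SVP in the gas phase. The blind forecast of 46.0 kcal/mol for the barrier in electronic energy above the separated molecules at ωB97M-V/def2-TZVP//B3LYP-D3(BJ)/def2-SVP in the gas phase proved 12.0 kcal/mol too high.

Now we walk through the kinds of energy. Zero-point energy brings us to a 30.5 kcal/mol barrier above the separated molecules, in electronic energy with zero-point energy at ωB97M-V/def2-TZVP//B3LYP-D3(BJ)/def2-SVP in the gas phase. Enthalpy stands at a 30.1 kcal/mol barrier above the separated molecules, in enthalpy at ωB97M-V/def2-TZVP//B3LYP-D3(BJ)/def2-SVP in the gas phase. The harmonic free energy comes to a 42.0 kcal/mol barrier above the separated molecules, in free energy (harmonic, 1 atm) at ωB97M-V/def2-TZVP//B3LYP-D3(BJ)/def2-SVP in the gas phase. Grimme's treatment of the low modes yields a 43.6 kcal/mol barrier above the separated molecules, in free energy (low modes after Grimme, 1 atm) at ωB97M-V/def2-TZVP//B3LYP-D3(BJ)/def2-SVP in the gas phase.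

The standard state of a free energy for dissolved species is the fixed concentration at which each molecule is counted. On that reference we write down a 40.2 kcal/mol barrier above the separated molecules, in free energy (harmonic, 1 M) at ωB97M-V/def2-TZVP//B3LYP-D3(BJ)/def2-SVP in the gas phase. With the low modes after Grimme, the same reference yields a 41.7 kcal/mol barrier above the separated molecules, in free energy (low modes after Grimme, 1 M) at ωB97M-V/def2-TZVP//B3LYP-D3(BJ)/def2-SVP in the gas phase.

From where do we count? The two partners also meet as a complex. Counted from there, the calculation has a 39.1 kcal/mol barrier above the complex of the two partners, in electronic energy at ωB97M-V/def2-TZVP//B3LYP-D3(BJ)/def2-SVP in the gas phase. In free energy, the same start yields a 36.9 kcal/mol barrier above the complex of the two partners, in free energy (harmonic, 1 M) at ωB97M-V/def2-TZVP//B3LYP-D3(BJ)/def2-SVP in the gas phase.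

How far apart do the two zeros lie? Counted from the complex of the two partners the barrier in electronic energy at B3LYP-D3(BJ)/def2-SVP in the gas phase is 8.4 kcal/mol higher than counted from the separated molecules. One caution: in a basis of this size each partner borrows the other's basis functions once the two are close, which lowers the complex and the transition state by a few kcal/mol against the separated molecules (basis-set superposition).

Where does the step lead? We find a reaction energy of 5.1 kcal/mol between the minima at the two ends of the path, in electronic energy at ωB97M-V/def2-TZVP//B3LYP-D3(BJ)/def2-SVP in the gas phase. We also note a reaction energy of 6.4 kcal/mol between the minima at the two ends of the path, in electronic energy at B3LYP-D3(BJ)/def2-SVP in the gas phase. The separated sides show a reaction energy of 5.2 kcal/mol between the separate, relaxed molecules of the two sides, in electronic energy at ωB97M-V/def2-TZVP//B3LYP-D3(BJ)/def2-SVP in the gas phase. The blind forecast of 7.0 kcal/mol for the reaction energy in electronic energy between the separate, relaxed molecules of the two sides at ωB97M-V/def2-TZVP//B3LYP-D3(BJ)/def2-SVP in the gas phase proved 1.8 kcal/mol too high, which counts as a hit.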